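Which bonds have to be made and broken here, and between which labelled atoms? Read them off the reaction: `c1coc([C:3](CCC/[CH:7]=[CH:5]/[CH:2]=[CH2:1])=[CH2:4])n1>>c1coc([C@:3]23CCC[C@@H:7]2[CH:5]=[CH:2][CH2:1][CH2:4]3)n1`. The step drawn here, read from left to right, is an intramolecular Diels-Alder reaction.

The reactant, `[CH2:1]=[CH:2]/[CH:5]=[CH:7]/CCC[C:3](=[CH2:4])c1ncco1`, is one open chain. At one end of it you find a terminal methylene carbon, C1, double-bonded to C2. C2 is joined by a single bond to C5, and C5 carries a double bond to C7, so the chain opens with a diene running C1, C2, C5, C7. Each of C2, C5 and C7 bears one hydrogen. From C7 a tether of three methylene groups runs to C3. What stands at C3? Three things: that tether, a double bond to the methylene carbon C4, and an oxazole ring, attached through its carbon between oxygen and nitrogen. So C3 and C4 are the alkene partner, with the oxazole on C3 and two hydrogens on C4.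

Now the changes. C1-C4 forms, joining the two terminal methylene carbons. C7-C3 forms, joining the two carbons at the ends of the tether. Which bonds are broken? None outright: the other four change order. C4-C3 drops to a single bond. C1-C2 drops to a single bond, and so does C5-C7, while C2-C5 rises to a double bond.

What is new in the product, `[CH:2]1=[CH:5][C@H:7]2CCC[C@:3]2(c2ncco2)[CH2:4][CH2:1]1`? A six-membered ring of C1, C2, C5, C7, C3 and C4, with its one double bond at C2-C5, and a five-membered ring of C3, C7 and the three tether carbons, the two rings sharing C7-C3. C3 now has four carbon neighbours, one of them in the oxazole ring, and C7 keeps its hydrogen.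

B3LYP-D3(BJ)/def2-SVP, gas phase, for energies, geometries and harmonic frequencies alike; in this class one molecule passes through the saddle point, and both barriers count from the reactant at its lowest located minimum. Vibrations keep half a quantum each even at absolute zero: the zero-point energy; its change on the way to the saddle point goes into the barrier. In electronic energy 21.1 kcal/mol, with zero-point energy 22.0 kcal/mol: this reaction's correction comes to +0.9 kcal/mol. In the 338 reactions counted for this class the median correction is +0.8 kcal/mol, four in five from +0.4 kcal/mol to +1.1 kcal/mol. What to try on a further reaction of the class: add 0.8 kcal/mol, allow a margin of 0.4 kcal/mol; at least four cases in five stayed inside that. Here: 21.1 kcal/mol plus 0.8 kcal/mol makes 21.9 kcal/mol, against 22.0 kcal/mol computed: 0.1 kcal/mol apart, inside the margin.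

How often such an estimate holds was counted on some computed cases of the class; for further cases it may hold less often.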